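Which bonds change when this bicyclic adduct gives up carbon dioxide, and what margin should I keep on the barrier of a further step of this kind?

Let us start with the drawing and the groups at the reacting atoms: `C[C@@]1(c2ccccc2)C[C@@H:7]2[C:4](=O)[O:3][C@H:5]1[CH:9]=[CH:8]2>>O=[C:4]=[O:3].C[C@@]1(c2ccccc2)C[CH:7]=[CH:8][CH:9]=[CH:5]1`.

As drawn, from left to right, this step is a retro-Diels-Alder loss of carbon dioxide from the bicyclic adduct of a 2-pyrone and an alkene.

In the reactant, C5 and C7 are the two bridgeheads. C5 carries a hydrogen, the ring oxygen O3 and the alkene carbon C9, and its fourth neighbour is the ring carbon bearing a methyl group and a phenyl group. C7 carries a hydrogen, the carbonyl carbon C4 and the alkene carbon C8, and its fourth neighbour is a methylene group. Three two-atom bridges link the bridgeheads: the ester group, with O3 on C5 and C4 on C7; the alkene, with C9 on C5 and C8 on C7; and the bridge made of the methylene group and the carbon bearing methyl and phenyl.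

Two bonds break: C7-C4 and C5-O3. Carbon dioxide departs with C4, O3 and the carbonyl oxygen, and in it O3-C4 rises to a double bond. The other product is a six-membered carbon ring. In that ring, C7-C8 rises to a double bond, C9-C5 rises to a double bond, and C8-C9 drops to a single bond. The diene runs from C7 through C8 and C9 to C5, with the methylene group on C7 and the carbon bearing methyl and phenyl on C5.

Nothing was optimised in a solvent model: the gas-phase geometries are kept, and the energy in such a model is computed on them as they are; the barriers told here are electronic energies, all at B3LYP-D3(BJ)/def2-SVP; a barrier is counted from the reactant at its lowest located minimum.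

This step has a barrier of 30.7 kcal/mol in a conductor-like polarizable continuum model of acetonitrile and one of 31.1 kcal/mol in the SMD (solvation model based on density) continuum model of acetonitrile: the change of model shifts the barrier by +0.4 kcal/mol.

In the class as counted, 400 steps, the same change of model shifts the barrier by +0.3 kcal/mol in the median, and by +0.1 kcal/mol to +0.4 kcal/mol in eight of ten; this step belongs to those counted and lies at the upper edge of that span.

When a further step of the class is taken up, to get the barrier in the SMD model of acetonitrile, add 0.3 kcal/mol to the one in the conductor-like model of acetonitrile, plus or minus 0.2 kcal/mol, the farthest that the span runs from its median; such a margin leaves each model's own error aside; the margin of this class is larger than half of its median shift (0.2 kcal/mol against 0.3 kcal/mol): in eight of ten counted steps the barrier shifts the same way, by +0.1 kcal/mol at one end and +0.4 kcal/mol at the other.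

For the step at hand, 30.7 kcal/mol plus 0.3 kcal/mol gives 31.0 kcal/mol, and the calculation in the SMD model of acetonitrile has 31.1 kcal/mol; the two lie 0.1 kcal/mol apart, inside the margin; with nothing added the gap would be 0.4 kcal/mol. On the same geometries the more reliable ωB97M-V/def2-TZVP puts this step's gas-phase barrier 7.0 kcal/mol higher than B3LYP-D3(BJ)/def2-SVP does.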